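The bonds to be made and broken, by atom label, can be read from the two sides of this reaction: `CS(=O)(=O)[C:4]([CH:7]=[CH2:8])=[CH2:2].O=C[CH:9]=[CH2:1]>>CS(=O)(=O)[C:4]1=[CH:7][CH2:8][C@H:9](C=O)[CH2:1][CH2:2]1`. As drawn, from left to right, this step is a Diels-Alder reaction. Two new bonds have to be made, C8-C9 and C2-C1, and each joins a carbon of one molecule to a carbon of the other. No bond has to be broken outright.

One partner, `[CH2:8]=[CH:7][C:4](=[CH2:2])S(C)(=O)=O`, is the diene: a chain of four carbons, C2, C4, C7 and C8, with double bonds at C4-C2 and C8-C7 and a single bond at C7-C4. C2 and C8 are its methylene ends. C7 carries one hydrogen. C4 carries no hydrogen; it carries the methyl sulfonyl group, attached through sulfur, and that sulfur also holds two oxygens and a methyl. The other partner, `[CH2:1]=[CH:9]C=O`, is acrolein: C1 is a methylene end, double-bonded to C9, and C9 carries one hydrogen and the aldehyde group.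

C8-C9 forms and C2-C1 forms, which ties the two ends of the diene to the two alkene carbons of acrolein. C4-C2 drops to a single bond, C8-C7 drops to a single bond, and C9-C1 drops to a single bond. C7-C4 rises to a double bond.

The product, `CS(=O)(=O)[C:4]1=[CH:7][CH2:8][C@H:9](C=O)[CH2:1][CH2:2]1`, has a new six-membered carbon ring. C4 bears the sulfonyl group on the one double bond of that ring, and C9 is a stereocentre as drawn, bearing the aldehyde group.

On geometries from B3LYP-D3(BJ)/def2-SVP throughout: electronic energies in the gas phase, with barriers from the separated molecules. This step's numbers are for its exo transition state. The barrier of this step: 15.1 kcal/mol at B3LYP/def2-SVP; 7.1 kcal/mol at B3LYP-D3(BJ)/def2-SVP; the move, -8.0 kcal/mol. Its class, 3,831 steps computed alike, has a median of -10.5 kcal/mol for that change, with eight of ten from -12.3 kcal/mol to -9.0 kcal/mol: this step lies over the upper end of that span. A next step of this class computed alike: its barrier at B3LYP/def2-SVP plus the class's median, give or take 1.8 kcal/mol, is what to expect at B3LYP-D3(BJ)/def2-SVP: it held in eight of ten or more of these steps. For this step the sum is 4.6 kcal/mol and the barrier at B3LYP-D3(BJ)/def2-SVP 7.1 kcal/mol: 2.5 kcal/mol apart, outside the allowance.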